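`C/[N:7]=[CH:3]\[C:8](=[O:2])[N:6](C)O`

The bonds to be made and broken, N6-N7 and N6-C8, are read off this reaction: `C/[N:7]=[CH:3]\[C:8](=[O:2])[N:6](C)O>>C[N:7]([CH:3]=[C:8]=[O:2])[N:6](C)O`. Sorted by what happens to the bonds, this step stands with steps that start from one molecule, from a public data set, recomputed alike, in which likewise a nitrogen-nitrogen bond forms, a carbon-nitrogen bond breaks, a carbon-carbon single bond becomes a double bond and a carbon-nitrogen double bond becomes a single bond. Membership goes by the changing bonds and by which of them share an atom, not by what else the molecule bears; the largest member has 9 non-hydrogen atoms. The reactant is a small open-chain molecule with an imine at one end and an amide at the other. N7 carries a methyl group and is double-bonded to C3. C3 carries one hydrogen and is joined to the carbonyl carbon C8, which holds O2 by a double bond. C8 is also bonded to the amide nitrogen N6, and N6 carries a methyl group and a hydroxyl group. N6 and N7 have no bond between them in the reactant, and the two atoms C3 and C8 link them. In the step, N6-C8 breaks, N6-N7 forms, C8-C3 rises to a double bond and C3-N7 drops to a single bond. At the saddle point, four of the five labelled atoms form a ring and the other lies outside it. The product is a ketene carrying a hydrazine unit: N7 now bears its methyl group, N6 and C3, N6 bears N7 in place of C8, and C8 is left with C3 and O2 alone. Counted from the minimum at the reactant end of the path: electronic energies, gas phase, geometries from B3LYP-D3(BJ)/def2-SVP throughout. Between B3LYP/def2-SVP and B3LYP-D3(BJ)/def2-SVP this step's barrier moves by -0.7 kcal/mol: from 71.0 kcal/mol to 70.3 kcal/mol. For that change the class's median is -0.4 kcal/mol over 67 steps computed alike; eight of ten lie between -1.0 kcal/mol and 0.0 kcal/mol; this step lies inside that span. -0.4 kcal/mol: so small is the class's median move between B3LYP/def2-SVP and B3LYP-D3(BJ)/def2-SVP; for a next step of this class computed alike the allowance is what matters, 0.6 kcal/mol around the barrier at B3LYP/def2-SVP with the median added; eight of ten or more of the counted steps lay inside. With nothing added this step's barriers at B3LYP/def2-SVP and at B3LYP-D3(BJ)/def2-SVP lie 0.7 kcal/mol apart; the sum with the median, 70.6 kcal/mol, is 0.3 kcal/mol off, within the allowance. This step belongs to the 67 steps counted.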